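Start with what sits on the reacting atoms in `O=C1CC[N+:6](=[CH2:5])[N-:7]1.C[C:1]#[C:4]c1ccco1>>C[C:1]1=[C:4](c2ccco2)[CH2:5][N:6]2CCC(=O)[N:7]21`. What do you see on the left? C5 is a methylene end, doubly bonded to N6, and N6 carries the positive charge. N7, its neighbour in a ring of five atoms, carries the negative charge and is bonded to the carbonyl carbon of that ring. In the second molecule C1 bears a methyl group, C4 bears a furan ring, and a triple bond joins the two.

Now read the right side. C5-C4 forms, N7-C1 forms, C5-N6 drops to a single bond, and C4-C1 is drawn double. The product as drawn has a new ring of five atoms, fused to the old one. As drawn, from left to right, this step is a 1,3-dipolar cycloaddition of an azomethine imine to an alkyne.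

The saddle point and the minima on both sides were optimised at B3LYP-D3(BJ)/def2-SVP, and each other level you meet is a single point on those geometries. What is open? How high is the barrier at the geometry's own level, and what does each other level give for this saddle point?

The setting, unless another is named: electronic energy, B3LYP-D3(BJ)/def2-SVP, the gas phase, with a barrier measured from the separated molecules. The calculation finds a barrier of 2.9 kcal/mol at B3LYP-D3(BJ)/def2-SVP in the gas phase, in electronic energy, above the separated molecules. Next comes a barrier of 11.9 kcal/mol at B3LYP/def2-SVP//B3LYP-D3(BJ)/def2-SVP in the gas phase, in electronic energy, above the separated molecules. Now a different basis set: here the saddle point carries a barrier of 7.8 kcal/mol at B3LYP-D3(BJ)/def2-TZVP//B3LYP-D3(BJ)/def2-SVP in the gas phase, in electronic energy, above the separated molecules. A different functional and basis set give a barrier of 7.8 kcal/mol at ωB97X-D/6-311+G(d,p)//B3LYP-D3(BJ)/def2-SVP in the gas phase, in electronic energy, above the separated molecules. The last level gives two numbers, a barrier of 1.6 kcal/mol at PBE0-D3(BJ)/def2-SVP//B3LYP-D3(BJ)/def2-SVP in the gas phase, in electronic energy, above the separated molecules and a barrier of 12.7 kcal/mol at PBE0-D3(BJ)/def2-SVP//B3LYP-D3(BJ)/def2-SVP in the gas phase, in electronic energy, above the complex of the two partners. Keep basis-set superposition in mind: with a double-zeta basis, partners that sit close use each other's basis functions, so the complex and the saddle point both come out a few kcal/mol too low relative to the separated molecules.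

And the whole step, from one side of the arrow to the other? The geometry's own level gives a reaction energy of -63.7 kcal/mol at B3LYP-D3(BJ)/def2-SVP in the gas phase, in electronic energy, between the separate, relaxed molecules of the two sides. Next stand a reaction energy of -54.9 kcal/mol at B3LYP/def2-SVP//B3LYP-D3(BJ)/def2-SVP in the gas phase, in electronic energy, between the separate, relaxed molecules of the two sides and a reaction energy of -53.7 kcal/mol at B3LYP-D3(BJ)/def2-TZVP//B3LYP-D3(BJ)/def2-SVP in the gas phase, in electronic energy, between the separate, relaxed molecules of the two sides. The remaining two are a reaction energy of -62.2 kcal/mol at ωB97X-D/6-311+G(d,p)//B3LYP-D3(BJ)/def2-SVP in the gas phase, in electronic energy, between the separate, relaxed molecules of the two sides and a reaction energy of -72.7 kcal/mol at PBE0-D3(BJ)/def2-SVP//B3LYP-D3(BJ)/def2-SVP in the gas phase, in electronic energy, between the separate, relaxed molecules of the two sides.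

How far does each barrier lie from that of the geometry's own level? Start with the dispersion term: at B3LYP-D3(BJ)/def2-SVP, in electronic energy, the D3(BJ) dispersion term lowers the barrier, counted from the separated molecules, by 9.0 kcal/mol. Turn to the basis set: from B3LYP-D3(BJ)/def2-SVP to B3LYP-D3(BJ)/def2-TZVP//B3LYP-D3(BJ)/def2-SVP the barrier, counted from the separated molecules, rises by 4.9 kcal/mol; both barriers are in electronic energy in the gas phase. For the next level, from B3LYP-D3(BJ)/def2-SVP to ωB97X-D/6-311+G(d,p)//B3LYP-D3(BJ)/def2-SVP the barrier, counted from the separated molecules, rises by 4.9 kcal/mol; both barriers are in electronic energy in the gas phase. And for the last, from B3LYP-D3(BJ)/def2-SVP to PBE0-D3(BJ)/def2-SVP//B3LYP-D3(BJ)/def2-SVP the barrier, counted from the separated molecules, falls by 1.3 kcal/mol; both barriers are in electronic energy in the gas phase.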